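`C[C:1](N)=[O:5].C[CH:3](O)O`

The ring of atoms in which the bonds change has four atoms at the saddle point, C1, O5, H3 and C3, and the reaction as drawn is `C[C:1](N)=[O:5].C[CH:3](O)O>>C[C@:1](N)([OH:5])[C:3](C)(O)O`. A carbon-carbon bond forms, a hydrogen-oxygen bond forms, a carbon-hydrogen bond breaks and a carbon-oxygen double bond becomes a single bond: this step and the other members of its class, steps that start from two molecules, taken from a public data set and computed anew, share this pattern of bonds. The class takes in which changing bonds share an atom and leaves out all else in a structure; in size the members go up to 10 non-hydrogen atoms. The left-hand molecule, `C[C:1](N)=[O:5]`, is acetamide. C1 is its carbonyl carbon: it carries a methyl group and an amino group and is double-bonded to O5, and O5 has no other neighbour. The right-hand molecule, `C[CH:3](O)O`, is a geminal diol. C3 is its central carbon, bearing a methyl group, two hydroxyl groups and H3, the one hydrogen on that carbon. Neither molecule carries a formal charge. The C3-H3 bond breaks, and H3 ends up on O5 in the new H3-O5 bond. In the same step the new C3-C1 bond forms, joining the two molecules carbon to carbon, and C1-O5 drops to a single bond. The product, `C[C:3](O)(O)[C@@:1](C)(N)[OH:5]`, is one molecule, and its new feature is the carbon-carbon bond between C1 and C3. C1 now bears a hydroxyl group, built from O5 and the former H3, beside its methyl and amino groups, and the drawing gives this carbon a defined configuration. C3 now bears C1 where H3 stood. B3LYP-D3(BJ)/def2-SVP for energies, geometries and harmonic frequencies alike, ideal gases at 298.15 K and 1 atm each; in this class two molecules meet at the saddle point, and barriers count from the separated molecules. Zero-point energy, thermal enthalpy and entropy all change on the way up; the first two changes, and minus the temperature times the third, make the electronic barrier a free energy of activation. This step's barrier: 74.2 kcal/mol in electronic energy, 84.4 kcal/mol in free energy; the correction is +10.2 kcal/mol. Taken alone the entropy term amounts to +13.4 kcal/mol; joining two freely moving molecules into one unit at the saddle point trades translation and rotation for vibration. +9.3 kcal/mol is the median correction over 86 of the class's steps, and +7.4 kcal/mol to +10.7 kcal/mol holds four in five of them; the step told here lies inside that range. A margin of 1.9 kcal/mol around the electronic barrier plus 9.3 kcal/mol took in at least four in five of these steps: keep it for a further step. Tried on this step: 74.2 kcal/mol and 9.3 kcal/mol add up to 83.5 kcal/mol; the calculation gives 84.4 kcal/mol: 0.9 kcal/mol off, inside the margin.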